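`CC[C:8](C(=[OH+])/[CH:1]=[CH:3]/F)=[CH2:9]`

Fluorine and one hydrogen sit on C3, the terminal carbon at one end of the chain in `CC[C:8](C(=[OH+])/[CH:1]=[CH:3]/F)=[CH2:9]>>CC[C+:8]1C(O)=[CH:1][C@H:3](F)[CH2:9]1`. As drawn, from left to right, this step is a Nazarov cyclisation.

What stands next to C3? It is double-bonded to C1, which carries one hydrogen and joins the oxygen-bearing carbon of the chain. That carbon holds a protonated carbonyl group: a double bond to an oxygen that bears one hydrogen and the formal positive charge.

What lies on the other side of the oxygen-bearing carbon? There stands C8, which carries an ethyl group and is double-bonded to C9, a methylene end.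

What kind of molecule is the reactant, then? It is an open-chain cation. Five carbons run in a row: C9, C8, the oxygen-bearing carbon, C1 and C3. One carbon-carbon double bond lies on each side of the protonated carbonyl group.

Which bonds change? The two ends of the row join, and C9-C3 forms. C9-C8 drops to a single bond. C1-C3 drops to a single bond in the same step.

What is new in the product? The product `CC[C+:8]1[CH2:9][C@@H:3](F)[CH:1]=C1O` holds a five-membered ring of carbon atoms. The oxygen-bearing carbon now carries a neutral hydroxyl group and a double bond to C1. C8, with its ethyl group, now bears the formal positive charge. C3, with its fluorine and hydrogen, is now a stereocentre, and C9 is a ring methylene.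

Geometries from B3LYP-D3(BJ)/def2-SVP; on them electronic energies in the gas phase, barriers from the reactant at its lowest located minimum. Between M06-2X/def2-TZVP and ωB97M-V/def2-TZVP this step's barrier moves by -0.6 kcal/mol: from 16.2 kcal/mol to 15.6 kcal/mol. The class's own record, 133 steps computed alike: a median move of -0.7 kcal/mol, eight of ten from -1.4 kcal/mol to -0.2 kcal/mol: this step lies inside that span. For a next step of this class computed alike: add the class's median to the barrier at M06-2X/def2-TZVP and allow for 0.7 kcal/mol: in eight of ten or more of these steps the sum lay that near the barrier at ωB97M-V/def2-TZVP. This step's own sum, 15.5 kcal/mol, misses its barrier at ωB97M-V/def2-TZVP by 0.1 kcal/mol: within the allowance; with nothing added the two barriers lie 0.6 kcal/mol apart; this step is one of the 133 steps counted.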